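The reaction as drawn: `CO[c:7]1[cH:4][cH:8]o[cH:3]1.c1cc(C[CH:5]=[O:1])ccn1>>CO[C:7]1=[CH:4][C@@H:8]2O[C@H:3]1[O:1][C@H:5]2Cc1ccncc1`.

As drawn, from left to right, this step is a hetero-Diels-Alder reaction of a diene with a heterodienophile.

A synthetic chemist starts with what is attached to the reacting atoms. In the furan ring the methoxy group sits on C7. C3 is bonded to C7 and to the ring oxygen, so one reacting carbon stands right next to the carbon with the methoxy group. C8, the other reacting carbon of the ring, carries a hydrogen and is bonded to the ring oxygen and to C4. C4 stands between C8 and C7. On the other partner, C5 is the aldehyde carbon and O1 is its oxygen. C5 carries a methylene group, and that methylene links it to the pyridine ring at the carbon across from the nitrogen.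

Two bonds form, C8-C5 and C3-O1. C5-O1 drops to a single bond, and C4-C7 rises to a double bond. In the product the furan oxygen bridges C3 and C8.

The saddle point and the minima on both sides were optimised at B3LYP-D3(BJ)/def2-SVP, and at the saddle point the reacting atoms form a ring of six atoms, exo. Every other level here is a single point on those geometries. How high is the barrier for this step? Which sign does the reaction energy carry? How far do these numbers differ from one level to another?

Unless something else is named, an energy here is an electronic energy at B3LYP-D3(BJ)/def2-SVP in the gas phase and a barrier is counted from the separated molecules.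

The calculation gives this step a 20.8 kcal/mol barrier at B3LYP-D3(BJ)/def2-SVP in the gas phase, in electronic energy, above the separated molecules. Beside that barrier stands a -1.2 kcal/mol reaction energy at B3LYP-D3(BJ)/def2-SVP in the gas phase, in electronic energy, between the separate, relaxed molecules of the two sides.

Now for the single points, one functional at a time, starting with the two basis sets of the first. Here the step has a 27.5 kcal/mol barrier at B3LYP/6-31G(d)//B3LYP-D3(BJ)/def2-SVP in the gas phase, in electronic energy, above the separated molecules. For the reaction itself there is a 2.6 kcal/mol reaction energy at B3LYP/6-31G(d)//B3LYP-D3(BJ)/def2-SVP in the gas phase, in electronic energy, between the separate, relaxed molecules of the two sides. Going from B3LYP-D3(BJ)/def2-SVP to B3LYP/6-31G(d)//B3LYP-D3(BJ)/def2-SVP, in electronic energy in the gas phase, raises the barrier, counted from the separated molecules, by 6.7 kcal/mol.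

With the other basis set the step has a 29.0 kcal/mol barrier at B3LYP/def2-SVP//B3LYP-D3(BJ)/def2-SVP in the gas phase, in electronic energy, above the separated molecules. The reaction comes with a 5.1 kcal/mol reaction energy at B3LYP/def2-SVP//B3LYP-D3(BJ)/def2-SVP in the gas phase, in electronic energy, between the separate, relaxed molecules of the two sides. Going from B3LYP-D3(BJ)/def2-SVP to B3LYP/def2-SVP//B3LYP-D3(BJ)/def2-SVP, in electronic energy in the gas phase, raises the barrier, counted from the separated molecules, by 8.2 kcal/mol.

A different functional comes next, again with two basis sets. The step now has a 17.3 kcal/mol barrier at PBE0-D3(BJ)/def2-SVP//B3LYP-D3(BJ)/def2-SVP in the gas phase, in electronic energy, above the separated molecules. The reaction comes with a -9.1 kcal/mol reaction energy at PBE0-D3(BJ)/def2-SVP//B3LYP-D3(BJ)/def2-SVP in the gas phase, in electronic energy, between the separate, relaxed molecules of the two sides. Going from B3LYP-D3(BJ)/def2-SVP to PBE0-D3(BJ)/def2-SVP//B3LYP-D3(BJ)/def2-SVP, in electronic energy in the gas phase, lowers the barrier, counted from the separated molecules, by 3.5 kcal/mol.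

The second basis set gives the step a 20.2 kcal/mol barrier at PBE0-D3(BJ)/def2-TZVP//B3LYP-D3(BJ)/def2-SVP in the gas phase, in electronic energy, above the separated molecules. Its reaction side shows a -6.6 kcal/mol reaction energy at PBE0-D3(BJ)/def2-TZVP//B3LYP-D3(BJ)/def2-SVP in the gas phase, in electronic energy, between the separate, relaxed molecules of the two sides. Going from B3LYP-D3(BJ)/def2-SVP to PBE0-D3(BJ)/def2-TZVP//B3LYP-D3(BJ)/def2-SVP, in electronic energy in the gas phase, moves the barrier, counted from the separated molecules, by 0.6 kcal/mol: the two values count as about the same.

One functional remains. With it the step has a 22.5 kcal/mol barrier at ωB97X-D/def2-SVP//B3LYP-D3(BJ)/def2-SVP in the gas phase, in electronic energy, above the separated molecules. The reaction comes with a -5.5 kcal/mol reaction energy at ωB97X-D/def2-SVP//B3LYP-D3(BJ)/def2-SVP in the gas phase, in electronic energy, between the separate, relaxed molecules of the two sides. Going from B3LYP-D3(BJ)/def2-SVP to ωB97X-D/def2-SVP//B3LYP-D3(BJ)/def2-SVP, in electronic energy in the gas phase, raises the barrier, counted from the separated molecules, by 1.7 kcal/mol.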